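Notes to self on one step. What the forecaster could see: the drawn structures, the two bonds that change, the level and the medium. What it could not see: any number from the calculation. The step as drawn is `c1cc[c:5]([N+:1]#[C-:8])c(C2CCC2)c1>>c1cc[c:5]([C:8]#[N:1])c(C2CCC2)c1`. As drawn, from left to right, this step is a rearrangement of an isocyanide to a nitrile.

Reading the structures: on the left, ring carbon C5 carries N1, and N1 carries C8 through a triple bond. N1 has the formal positive charge and C8 the formal negative one. On the right, C5 carries C8, and C8 carries N1 through a triple bond. The neighbouring ring carbon bears a cyclobutyl group, a four-membered ring, drawn unchanged on both sides. So C5-C8 forms and C5-N1 breaks, and the two-atom unit ends up turned round on C5.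

The forecaster pictured a bridged arrangement with C5, N1 and C8 all close together. It reasoned that the migrating unit would be partly detached from nitrogen while only partly attached to carbon, and it argued that this should make the shift costly. A nitrogen lone pair was mistakenly thought to be lost along the way: the isocyanide's lone pair is on C8, and N1 gains one as the nitrile forms. The forecaster thought the ring at C5 should smooth the path a little by delocalizing charge in the bridged structure. It guessed that the cyclobutyl group might shave a small amount off the barrier as the isocyano group swings sideways. The forecaster judged that these effects would give one firm figure for the barrier. The forecaster reasoned that a strongly downhill reaction would push the saddle point toward the reactant side, but it judged that the bridged arrangement would keep the transition state central. It expected a long forming C5-C8 bond and a stretched breaking C5-N1 bond at the transition state.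

Now the calculation. Unless something else is named, an energy here is an electronic energy at ωB97M-V/def2-TZVP on geometries from B3LYP-D3(BJ)/def2-SVP in the gas phase, and a barrier is counted from the reactant at its lowest located minimum. The step as a whole comes with a -19.8 kcal/mol reaction energy in electronic energy between the separate, relaxed molecules of the two sides at ωB97M-V/def2-TZVP//B3LYP-D3(BJ)/def2-SVP in the gas phase.

How high is the climb? The computed path has a barrier of 36.4 kcal/mol in electronic energy above the reactant at its lowest located minimum at ωB97M-V/def2-TZVP//B3LYP-D3(BJ)/def2-SVP in the gas phase. The blind forecast of 36.0 kcal/mol for the barrier in electronic energy above the reactant at its lowest located minimum at ωB97M-V/def2-TZVP//B3LYP-D3(BJ)/def2-SVP in the gas phase came out 0.4 kcal/mol too low, which counts as a hit. The path runs in one stage.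

On to the geometry. For the bond to N1, the optimised structures have a C5-N1 distance of 1.38 Å at the reactant end of the path and then a C5-N1 distance of 1.80 Å at the transition state. The forecast of 1.80 Å for C5-N1 came out exactly right, which counts as a hit.

For the new bond, the product end shows a C5-C8 distance of 1.44 Å at the product end of the path, and the transition state shows a C5-C8 distance of 1.63 Å at the transition state. The forecast of 1.90 Å for C5-C8 came out 0.27 Å too long.

How far have the two bonds come? Charges are IAO charges and bond orders are Wiberg bond orders in the IAO basis, at B3LYP-D3(BJ)/def2-SVP. The transition state has a bond order of 0.69 for C5-C8 at the transition state and a bond order of 0.44 for C5-N1. C5-C8 has made 63% of its change in bond order, and C5-N1 has made 60% of its change in bond order. The two forming and breaking bonds have made 61% of their change in bond order on average. The blind forecast that the transition state would be central does not hold: the saddle point is late.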